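Student: If I had only the drawn structures of this rearrangement, how high a barrier and what kind of saddle point could I have named, and how does that compare with the calculation?

Tutor: Let us begin with what the forecaster could see, and what not. It had the two structures, `C#[C:1][NH:3][C:5](O)=[O:4]` and `[H]/[N:3]=[C:5](\O)[O:4][C:1]#C`, the list of bonds that change, and the method that was going to be used. It had no energy, no length and no bond order. From the drawings anyone can read the following. C1 is the alkyne carbon attached to N3. N3 carries a hydrogen and is joined to C5. C5 bears a hydroxyl group and the carbonyl oxygen O4. In the product, C1 sits on O4. So N3-C1 breaks and C1-O4 forms. In the drawings N3-C5 rises to a double bond and C5-O4 drops to a single bond. The hydroxyl group and the far end of the alkyne are drawn the same on both sides. The reacting atoms C1, N3, C5 and O4 make a ring of four atoms at the transition state.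

Now the reasoning toward the guesses. The forecaster reasoned that a ring this small would force the angles at C5 and at C1 away from the values they prefer. It thought that the migrating carbon would have to bridge nitrogen and oxygen with a single orbital, and it expected that bridging to be poor for an alkyne carbon. The forecaster judged that the alkyne's own pi system could ease the bridging somewhat. The forecaster argued that the reactant would lose conjugation between the nitrogen lone pair and the carbonyl group on the way to the product, and it expected this to add to the barrier. From these three considerations it guessed its barrier. For the geometry, the forecaster pictured both changing bonds as partial and stretched, and it expected the breaking bond to be the longer of the two. The saddle point was expected to be central.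

Let us take the geometry before the energy. At the start, the optimised structure has an N3-C1 distance of 1.35 Å at the reactant end of the path. For the same bond, the saddle point shows an N3-C1 distance of 1.67 Å at the transition state. On that length, the forecast of 1.95 Å for N3-C1 was 0.28 Å too long. The new bond comes next: the calculation finds a C1-O4 distance of 1.49 Å, and for reference a C1-O4 distance of 1.31 Å at the product end of the path. The blind forecast of 1.85 Å for C1-O4 at the transition state was 0.36 Å too long.

Lengths tell only part of how a bond stands, and bond orders tell the rest. A word on definitions: charges are IAO charges and bond orders are Wiberg bond orders in the IAO basis, at B3LYP-D3(BJ)/def2-SVP. The saddle point has a C1-O4 bond order of 0.78 at the transition state and an N3-C1 bond order of 0.63. The two bonds inside the carbamic acid unit show an N3-C5 bond order of 1.47 and a C5-O4 bond order of 1.17. Counted as progress, C1-O4 has made 71% of its change in bond order, and N3-C1 has made 46% of its change in bond order. Between the two, C1-O4 is further along than N3-C1 at the transition state. As a mean, the two forming and breaking bonds have made 58% of their change in bond order on average at the transition state. Where does that place the saddle point along the path? The blind forecast that the transition state would be central holds: the saddle point is central. As for the form of the path, the path has a single stage.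

The energies remain, and they need a convention: unless something else is named, an energy here is an electronic energy at ωB97M-V/def2-TZVP on geometries from B3LYP-D3(BJ)/def2-SVP in the gas phase, and a barrier is counted from the minimum at the reactant end of the path. Between its two ends, the step has a reaction energy in electronic energy between the minima at the two ends of the path at ωB97M-V/def2-TZVP//B3LYP-D3(BJ)/def2-SVP in the gas phase that comes to 32.1 kcal/mol. For the climb to the ring of four atoms, the computed result is a barrier in electronic energy above the minimum at the reactant end of the path at ωB97M-V/def2-TZVP//B3LYP-D3(BJ)/def2-SVP in the gas phase that comes to 73.2 kcal/mol. Against that number, the blind forecast of 52.0 kcal/mol for the barrier in electronic energy above the minimum at the reactant end of the path at ωB97M-V/def2-TZVP//B3LYP-D3(BJ)/def2-SVP in the gas phase was 21.2 kcal/mol too low.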